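Every bond survives the step, and the start and the end share one drawing. The step, each time, is the passage of two linked aromatic rings through a common plane. The cases are `C1CN(C(C)(C)C)CCC1c1cc2[c:4]([c:6]([n:7]1)-[c:8]1[c:5](ccc[cH:2]1)Cl)[cH:1]cc(=O)n2-c1c(Cl)cccc1Cl`, molecule A, and `C(=O)(O)COc1c(c2[c:16]([c:13](-[c:14]3[cH:11]ccc[c:10]3Cl)[n:15]o2)[cH:9]c1)Cl`, molecule B. The energies and structures are those of a neural network potential, OrbMol v2. The axis is C6-C8 in molecule A and C13-C14 in molecule B, and each axis is a single bond between ring carbons. In both drawings the axis links a benzene ring carrying one chlorine to a fused ring system, and the benzene side reads the same in both. The fused side differs: C6 lies in a six-membered ring, whereas C13 lies in a five-membered ring where N15 is bonded to oxygen.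

Molecule A has a pair of six-membered rings in its fused system; the ring holding C6 is a pyridine, and its partner carries a carbonyl group and a ring nitrogen bonded to a benzene ring with two chlorines. Of the four atoms beside the axis of molecule A, C4 belongs to a fused ring, N7 is bare, C5 bears a chlorine and C2 bears a hydrogen. Going through the plane brings C4 of molecule A past C2 and N7 past C5. The twist about C6-C8 of molecule A moves from about 75° through 11° at the saddle to about 70°. H1 sits on the carbon bonded to C4, in the partner ring. At the transition state, where C4 of molecule A meets C2, H1···H2 is down to 1.62 Å. The potential was built to copy ωB97M-V/def2-TZVPD.

Molecule B has a benzene ring fused to its five-membered ring, and that benzene ring carries a chlorine and an ether oxygen leading through a methylene group to a carboxylic acid. Of the four atoms beside the axis of molecule B, N15 is bare, C16 belongs to a fused ring, C11 bears a hydrogen and C10 bears a chlorine. At the transition state C16 of molecule B faces C11 and N15 faces C10. The twist of one ring against the other of molecule B goes from about 60° at the start to 0° in the transition structure and to about 55° at the end. H9 sits on the benzene carbon bonded to C16. Where C16 of molecule B passes C11, the nearest approach is H9···H11 at 1.83 Å.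

The zero is the starting minimum, with gas-phase electronic energy. The energy profiles present an 18.6 kcal/mol barrier for molecule A and a climb of 4.9 kcal/mol to the saddle point for molecule B. A single starting conformer stands behind each barrier. End minus start of molecule A is 0.0 kcal/mol, too little to call one the lower. Each molecule has a single located saddle point here, and more may exist. The end of molecule B lies at 0.2 kcal/mol against the start, which counts as level. Molecule B passes over a barrier 13.7 kcal/mol lower than that of molecule A. Molecule A alone holds a piperidine ring, attached to the pyridine and with a branched butyl group on its nitrogen, and molecule B alone holds the acid group. The molecules differ in more than the groups next to the axis.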